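What sits on the reacting atoms of this ring, `C[C@@H:4]1[C:9](c2ccc(Br)cc2)=[CH:1][CH2:8][S:7]1(=O)=O`? C4 carries a methyl group and one hydrogen, and it is a stereocentre as drawn. C9, the neighbour of C4, carries a bromophenyl group, with the bromine para to the ring carbon joined to C9. C1 carries one hydrogen. C8 carries two hydrogens and has no other substituent. S7 carries two oxygens and is joined to C4 and to C8.

How are these atoms linked? The ring has five members, in the sequence S7, C4, C9, C1, C8 and back to S7. C9 and C1 share the ring's one carbon-carbon double bond. The two carbons on sulfur differ as drawn: C4 bears the methyl group and stands next to the aryl-bearing C9, while C8 is a methylene carbon next to C1, which bears hydrogen.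

What does the ring give? The whole step reads `C[C@@H:4]1[C:9](c2ccc(Br)cc2)=[CH:1][CH2:8][S:7]1(=O)=O>>C/[CH:4]=[C:9](/c1ccc(Br)cc1)[CH:1]=[CH2:8].O=[S:7]=O`. As drawn, from left to right, this step is a cheletropic loss of sulfur dioxide from a 3-sulfolene to a diene. The two products are the diene `C=C/C(=C\C)c1ccc(Br)cc1` and sulfur dioxide, `O=S=O`.

Which bonds break, and which form? Two bonds break: C4-S7 breaks and C8-S7 breaks. S7 leaves the ring with its two oxygens. No new bond forms between atoms that were apart in the ring.

What happens within the four-carbon chain? C4-C9 rises to a double bond. C1-C8 rises to a double bond. C9-C1 drops to a single bond. The chain stays in one piece throughout, and each carbon keeps its substituents: the methyl group stays on C4, the bromophenyl group on C9, the hydrogen on C1. C8 becomes the methylene end of the diene. The stereocentre at C4 is gone in the product.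

What stands at the end of the path? Two separate molecules stand there, the diene and sulfur dioxide, and S7 is bonded to neither C4 nor C8.

Counted from the minimum at the reactant end of the path, the energies are electronic, at B3LYP-D3(BJ)/def2-SVP in the gas phase; how far a bond has come is measured by the share made of its change in Wiberg bond order from end to end of the path. 23.4 kcal/mol up to the saddle point, +3.2 kcal/mol from end to end of the path. At the saddle point C4-S7 measures 2.20 Å (bond order 0.41) and C8-S7 measures 2.45 Å (bond order 0.28). At the saddle point the two breaking bonds have come 55% of their way on the mean; its class, 408 steps computed alike, has a median of 54%, with eight of ten from 50% to 58%: this step lies inside that span. Halved at the median of their reaction energies, +1.1 kcal/mol, these steps show a median of 54% at the saddle points of the half with the lower reaction energies and of 55% in the other half: within a point of each other: in this class the two halves do not part; this step is of the half with the higher reaction energies. Beside two other classes computed alike, from the most downhill on, each with its median reaction energy and the median of how far the bonds have come at its saddle points: an addition of a singlet carbene to an alkyne (a cyclopropene forms), 45 steps: -66.8 kcal/mol, 26%; a 1,3-dipolar cycloaddition of a sulfine (a thiocarbonyl oxide) to an alkene, 299 steps: -30.6 kcal/mol, 37%; this step's class, 408 steps: +1.1 kcal/mol, 54%. In this step's class the bonds have come within 4 points of the class's median in eight of ten or more of the steps: so much to allow for on a next step of the class. On the same geometries the more reliable ωB97M-V/def2-TZVP gives this step a barrier of 37.4 kcal/mol and a reaction energy of +15.3 kcal/mol. At ωB97M-V/def2-TZVP the median reaction energy for this step's class would be about +14 kcal/mol in place of +1.1 kcal/mol. At ωB97M-V/def2-TZVP the median reaction energy for the 1,3-dipolar cycloaddition of a sulfine to an alkene would be about -27 kcal/mol in place of -30.6 kcal/mol.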